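The question is how high the barrier of the step `Cl[c:9]1o[cH:4][cH:7][cH:5]1.Clc1ccccc1[CH:6]=[O:3]>>Clc1ccccc1[C@H:6]1[C@@:9]2(Cl)O[C@H:4]([CH:7]=[CH:5]2)[O:3]1` comes out at each level of theory applied to one set of geometries.

On the furan ring of `Cl[c:9]1[cH:5][cH:7][cH:4]o1`, C9 carries the chlorine and stands next to the ring oxygen, while C4, on the other side of that oxygen, carries a hydrogen. C5 is bonded to C9 and C7 to C4. In `[O:3]=[CH:6]c1ccccc1Cl`, the aldehyde carbon C6 bears a hydrogen, the oxygen O3 and a benzene ring with a chlorine on the carbon next to the point of attachment. Comparing the two sides of the arrow, two bonds form: C9-C6 and C4-O3. In the drawn product, C5-C7 rises to a double bond, C9-C5 and C7-C4 each drop to a single bond, and C6-O3 drops to a single bond. The step drawn here, read from left to right, is a hetero-Diels-Alder reaction of a diene with a heterodienophile.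

At the saddle point the reacting atoms form a ring of six atoms, and the transition state is exo. That saddle point and the minima on both sides were optimised at B3LYP-D3(BJ)/def2-SVP in the gas phase, and every other level is a single point on those geometries. What barrier does each level give, what reaction energy, and what is each shift against the level of the geometries?

For the energies, here the level is B3LYP-D3(BJ)/def2-SVP in the gas phase, energies are told in electronic energy and a barrier is measured from the separated molecules, save where something else is named. The level of the geometries gives a barrier of 22.3 kcal/mol above the separated molecules, in electronic energy at B3LYP-D3(BJ)/def2-SVP in the gas phase. The first single point yields a barrier of 31.8 kcal/mol above the separated molecules, in electronic energy at B3LYP/def2-SVP//B3LYP-D3(BJ)/def2-SVP in the gas phase. The second single point yields a barrier of 21.2 kcal/mol above the separated molecules, in electronic energy at M06-2X/6-31G(d)//B3LYP-D3(BJ)/def2-SVP in the gas phase. The third yields a barrier of 28.1 kcal/mol above the separated molecules, in electronic energy at ωB97X-D/def2-TZVP//B3LYP-D3(BJ)/def2-SVP in the gas phase.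

Now the product against the reactants. The level of the geometries gives a reaction energy of 5.5 kcal/mol between the separate, relaxed molecules of the two sides, in electronic energy at B3LYP-D3(BJ)/def2-SVP in the gas phase. The first single point yields a reaction energy of 14.9 kcal/mol between the separate, relaxed molecules of the two sides, in electronic energy at B3LYP/def2-SVP//B3LYP-D3(BJ)/def2-SVP in the gas phase. The second yields a reaction energy of -1.8 kcal/mol between the separate, relaxed molecules of the two sides, in electronic energy at M06-2X/6-31G(d)//B3LYP-D3(BJ)/def2-SVP in the gas phase. The third yields a reaction energy of 5.8 kcal/mol between the separate, relaxed molecules of the two sides, in electronic energy at ωB97X-D/def2-TZVP//B3LYP-D3(BJ)/def2-SVP in the gas phase.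

What remains is the shift of each barrier, in the same order of levels. To begin with, going from B3LYP-D3(BJ)/def2-SVP to B3LYP/def2-SVP//B3LYP-D3(BJ)/def2-SVP, in electronic energy in the gas phase, raises the barrier, counted from the separated molecules, by 9.5 kcal/mol. For the next level, going from B3LYP-D3(BJ)/def2-SVP to M06-2X/6-31G(d)//B3LYP-D3(BJ)/def2-SVP, in electronic energy in the gas phase, lowers the barrier, counted from the separated molecules, by 1.1 kcal/mol. And for the remaining one, going from B3LYP-D3(BJ)/def2-SVP to ωB97X-D/def2-TZVP//B3LYP-D3(BJ)/def2-SVP, in electronic energy in the gas phase, raises the barrier, counted from the separated molecules, by 5.8 kcal/mol.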